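In `COc1cccc([C:2]2=[CH:1][CH:9]=[CH:7][C@H:5]2[SiH3:6])c1>>COc1cccc([C:2]2=[CH:5][C@H:7]([SiH3:6])[CH:9]=[CH:1]2)c1`, one bond has to be made, Si6-C7, and one has to be broken, Si6-C5. Both bonds belong to the same silicon atom, which carries three hydrogens and changes its point of attachment on the ring. The reactant `COc1cccc([C:2]2=[CH:1][CH:9]=[CH:7][C@H:5]2[SiH3:6])c1` holds a ring of five carbon atoms. C5 is the saturated member of that ring: it bears one hydrogen and the silyl group, and it is bonded to C2 and to C7. C2 bears the methoxyphenyl group, and that group stays on C2 on both sides of the arrow. The two ring double bonds are C1-C2 and C7-C9, and the single bond C9-C1 joins them. C7 bears one hydrogen as drawn and is the ring neighbour of C5 that receives silicon. C5 and C7 are joined by a single bond on both sides of the arrow, so silicon passes between two adjacent ring carbons.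

The remaining bonds can be read off around the ring. C5 gives up its silyl group and keeps its hydrogen, and C5-C2 rises to a double bond. C2 can carry only one double bond. C1-C2 drops to a single bond. C9-C1 then rises to a double bond, and C7-C9 drops to a single bond. In the product `COc1cccc([C:2]2=[CH:5][C@H:7]([SiH3:6])[CH:9]=[CH:1]2)c1`, C7 is the saturated member of the ring, with one hydrogen and the silyl group. Its double bonds C5-C2 and C9-C1 are joined by the single bond C1-C2. The product is an isomer of the reactant.

How high is the saddle point that links these two structures? Energies are electronic, at B3LYP-D3(BJ)/def2-SVP; the barrier is counted from the minimum at the reactant end of the path; each number in a solvent rests on single points at the gas-phase geometries and is set against the gas phase; 0.5 kcal/mol or less counts as about the same. The calculation finds a barrier of 14.8 kcal/mol in the gas phase for this step. For acetonitrile, the conductor-like model lowers the barrier by 0.2 kcal/mol; SMD lowers it by 0.3 kcal/mol: both count as about the same as in the gas phase. For toluene, the conductor-like model lowers the barrier by 0.1 kcal/mol; SMD lowers it by 0.2 kcal/mol: both count as about the same as in the gas phase. Between the two solvents in the conductor-like model the barrier differs by 0.1 kcal/mol, which counts as about the same. The charges are IAO charges. The labelled atoms are, as drawn, the silicon atom Si6 and the ring carbons C1, C2, C5, C7 and C9: Si6-C7 forms and Si6-C5 breaks, C5-C2 and C9-C1 rise to double bonds, and C7-C9 and C1-C2 drop to single bonds. Signs aside, the labelled atoms bear about as much charge at the transition state as at the reactant end of the path. Of every 100 steps computed alike whose labelled atoms bear about as much charge, signs aside, at the transition state, acetonitrile in the conductor-like model lowers the barrier in 46, leaves it about the same in 36 and raises it in 18: this step is one of the 36 with about the same barrier; in SMD acetonitrile leaves this step's barrier about the same.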